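`C[c:7]1[n:4][cH:2][c:3](C)[n:8]1O`

A methyl group sits on C7 and a second on C3, a hydroxy group sits on N8, and C2 carries a hydrogen, as the reaction drawn here has them: `C[c:7]1[n:4][cH:2][c:3](C)[n:8]1O>>C[C:7]1=[N:4][CH:2]1/[C:3](C)=[N:8]/O`. A carbon-carbon bond forms, an aromatic carbon-nitrogen bond breaks, two aromatic carbon-nitrogen bonds become double bonds, an aromatic carbon-carbon bond becomes a single bond and an aromatic carbon-nitrogen bond becomes a single bond: this pattern the step shares with the other members of its class, steps that start from one molecule, all from two public data sets, all recomputed at one level. Of a structure only the changing bonds, and which of them have an atom in common, decide on membership; 9 non-hydrogen atoms is the largest member's size. The reactant is a five-membered ring with its atoms in the sequence C7, N4, C2, C3, N8. Of its two nitrogens, N4 bears no substituent and N8 bears the hydroxy group. C7 stands between the two nitrogens, C2 stands between N4 and C3, and C3 stands between C2 and N8. C7 and C2 have N4 as their common neighbour, so a bond between them spans N4. In this step C7-C2 forms across the ring, and N8-C7 breaks. C3-C2 drops to a single bond, and C2-N4 drops to a single bond. N8-C3 rises to a double bond, and C7-N4 rises to a double bond. The product `C[C:7]1=[N:4][CH:2]1/[C:3](C)=[N:8]/O` holds a new three-membered ring of C7, N4 and C2, in which C7 bears a methyl group and C2 bears a hydrogen and an open chain. That chain is an oxime: C3 bears its methyl group and N8 its hydroxy group. Measured from the minimum at the reactant end of the path, the two barriers share one level, B3LYP-D3(BJ)/def2-SVP, which also gave geometries and harmonic frequencies; the gas counts as ideal, 1 atm, 298.15 K; in this class one molecule passes through the saddle point. Zero-point energy, thermal enthalpy and entropy all change on the way up; the first two changes, and minus the temperature times the third, make the electronic barrier a free energy of activation. For this step the calculation gives 89.6 kcal/mol in electronic energy and 85.6 kcal/mol in free energy: its correction is -4.0 kcal/mol. Taken alone the entropy term amounts to -1.0 kcal/mol; with one molecule, translation is kept and rotation nearly so, and what changes is vibration. Counted over 51 of the class's steps, the correction has a median of -4.2 kcal/mol; the middle four fifths reach from -5.1 kcal/mol to -3.2 kcal/mol; the step told here lies inside that range. To estimate a further step of this class, take 4.2 kcal/mol off its electronic barrier and expect to be within 1.0 kcal/mol, as for at least four in five counted steps. Here: 89.6 kcal/mol less 4.2 kcal/mol leaves 85.4 kcal/mol, against 85.6 kcal/mol computed: 0.2 kcal/mol apart, inside the margin.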